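The diene `[CH2:5]=[CH:4]/[CH:3]=[CH:1]/Br` carries a bromine atom on C1 and ends in an unsubstituted methylene group at C5. The second molecule, `C[N:8]=[O:2]`, has a methyl group on N8 and nothing but N8 on O2. As drawn, C5-N8 forms and C1-O2 forms, so a six-membered ring closes in `C[N:8]1[CH2:5][CH:4]=[CH:3][C@@H:1](Br)[O:2]1`, with the bromine next to the ring oxygen. In the same step C4-C3 rises to a double bond, while C5-C4 drops to a single bond, C3-C1 drops to a single bond and N8-O2 drops to a single bond. The saddle point has the reacting atoms in a ring of six and is the endo one.

From the structures one would expect an easy cycloaddition. The forecaster reasoned that the nitrogen-oxygen double bond is weak and that the new single bonds are strong. It reasoned that the bromine would add somewhat to the barrier at the carbon-oxygen bond, and that the diene would pay something to reach a cisoid shape. For the reaction energy the forecaster argued that heat should be released on trading pi bonds for sigma bonds, and that the weak nitrogen-oxygen single bond left in the ring should hold the release below that of an all-carbon case.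

A convention comes before any energy: barriers are counted from the separated molecules; unless something else is named they are given in electronic energy, in the gas phase, at ωB97M-V/def2-TZVP//B3LYP-D3(BJ)/def2-SVP. For this saddle point the calculation gives a barrier of 13.2 kcal/mol in electronic energy above the separated molecules at ωB97M-V/def2-TZVP//B3LYP-D3(BJ)/def2-SVP in the gas phase. The blind forecast of 12.0 kcal/mol for the barrier in electronic energy above the separated molecules at ωB97M-V/def2-TZVP//B3LYP-D3(BJ)/def2-SVP in the gas phase came out 1.2 kcal/mol too low, which counts as a hit. The product side lies at a -39.2 kcal/mol reaction energy in electronic energy between the separate, relaxed molecules of the two sides at ωB97M-V/def2-TZVP//B3LYP-D3(BJ)/def2-SVP in the gas phase. On the reaction energy, the blind forecast of -28.0 kcal/mol for the reaction energy in electronic energy between the separate, relaxed molecules of the two sides at ωB97M-V/def2-TZVP//B3LYP-D3(BJ)/def2-SVP in the gas phase came out 11.2 kcal/mol too high.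

The two partners also form a complex, which serves as another starting point of the count and leads to a barrier of 14.1 kcal/mol in electronic energy above the complex of the two partners at ωB97M-V/def2-TZVP//B3LYP-D3(BJ)/def2-SVP in the gas phase.

With the geometries kept and the level varied, the barrier in electronic energy above the separated molecules in the gas phase, always with the saddle point and the minima on both sides as optimised at B3LYP-D3(BJ)/def2-SVP, comes to 3.7 kcal/mol at B3LYP-D3(BJ)/def2-SVP, 7.6 kcal/mol at B3LYP-D3(BJ)/def2-TZVP, 3.1 kcal/mol at PBE0-D3(BJ)/def2-SVP, 12.5 kcal/mol at ωB97X-D/def2-TZVP and 13.2 kcal/mol at ωB97M-V/def2-TZVP. The medium is the remaining variable: going from the gas phase to a conductor-like polarizable continuum model of acetonitrile at B3LYP-D3(BJ)/def2-SVP, in electronic energy, raises the barrier, counted from the separated molecules, by 1.2 kcal/mol. With the other acetonitrile model, going from the gas phase to the SMD (solvation model based on density) continuum model of acetonitrile at B3LYP-D3(BJ)/def2-SVP, in electronic energy, moves the barrier, counted from the separated molecules, by 0.4 kcal/mol, which counts as about the same.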